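Student: How high is the barrier when the isopropyl carbon shifts from the diamino carbon to the middle of the allene, and what does the transition state look like?

Let us begin with what the forecaster could see, and what not. It had the two drawn structures, the list of bonds that change, the level and the medium. It had no number from the calculation. The reactant is `C=[C:1]=[CH:4][C:2](N)(N)[CH:6](C)C` and the product is `C=[C:1]([CH:4]=[C:2](N)N)[CH:6](C)C`. Read the labels with me. In the reactant C6, the carbon that bears two methyl groups, is bonded to C2, and C2 also bears two amino groups. C4 sits between C2 and C1, and C1 is the middle carbon of the allene. Between the two drawings C6-C2 breaks and C6-C1 forms. C1-C4 drops to a single bond, and C2-C4 rises to a double bond. The reacting atoms C6, C2, C4 and C1 make up a ring of four atoms at the transition state.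

Now the forecast. The forecaster reasoned that a four-centre alkyl shift of this kind is orbitally awkward and should be costly. It thought that the two amino groups would stabilise positive character on C2 as the bond to C6 loosens, and that C1 would accept the migrating carbon well. The forecaster concluded that this push should bring the barrier below that of an unactivated shift, while the four-centre geometry would keep it from being small. On the geometry, the forecaster argued that the four-centre array would force both partial bonds to be long and alike, with the forming bond expected to be slightly the longer one. It expected a product stabilised against the reactant, which should pull the transition state toward the reactant side, but it judged that the geometry would offset this. The forecaster concluded that the transition state should be called central.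

Next, the saddle point as calculated. It shows C6-C2 at 2.45 Å and C6-C1 at 2.29 Å at the transition state. The forming bond is the shorter of the two, so the guess that it would be slightly the longer one does not hold. For what comes next you need a convention: the charges are IAO charges and the bond orders are of Wiberg's kind, in the IAO basis, at B3LYP-D3(BJ)/def2-SVP on the data set's geometries. On the bond that breaks, C6-C2 has made 74% of its change in bond order at the transition state, and on the bond that forms, C6-C1 has made 38% of its change in bond order. Comparing the two at this one picture: C6-C2 is further along than C6-C1 at the transition state. For both at once, on average the two forming and breaking bonds stand at 56% of their change in bond order at the transition state. The migrating carbon carries a charge of -0.22 e on C6, and the diamino carbon carries a charge of 0.30 e on C2.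

Now your question about the height. A word on the energies: what follows is electronic energy at B3LYP-D3/TZVP in the gas phase wherever nothing else is named, with each barrier counted from the reactant as the data set optimised it on its own. The RGD1 data set gives the energies, at B3LYP-D3/TZVP; ours, on the set's geometries, are the bond orders and charges, at B3LYP-D3(BJ)/def2-SVP; the set assigned the saddle point to this reaction with a trained classifier, and it reports no path followed from it at a DFT level. The data set lists this step in the opposite direction: the side told here as the reactant is the one that it lists as the product, and the barrier told here is counted from the data set's own energies of the saddle point and of that side. For this shift the calculation gives a 67.9 kcal/mol barrier in electronic energy at B3LYP-D3/TZVP in the gas phase (above the reactant as the data set optimised it on its own). Between the two sides the calculation gives a reaction energy in electronic energy at B3LYP-D3/TZVP in the gas phase (between the molecules of the two sides, each as the data set optimised it on its own) that comes to -25.0 kcal/mol. For the way back it gives a reverse barrier of 92.8 kcal/mol in electronic energy at B3LYP-D3/TZVP in the gas phase (above the product as the data set optimised it on its own).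

That leaves the verdicts, item by item. On the barrier: the blind forecast of 33.0 kcal/mol for the barrier in electronic energy at B3LYP-D3/TZVP in the gas phase (above the reactant as the data set optimised it on its own) was 34.9 kcal/mol too low. On the breaking bond: the blind forecast of 2.10 Å for C6-C2 at the transition state was 0.35 Å too short. On the forming bond: the forecast of 2.15 Å for C6-C1 was 0.14 Å too short, which counts as a hit. On the position of the transition state: the blind forecast that the transition state would be central holds: the saddle point is central.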